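In the diene `ClC1=CC=CCC1`, drawn with labels as `Cl[C:4]1=[CH:6][CH:7]=[CH:1]CC1`, the chlorine atom sits directly on C4, one terminus of the conjugated unit C4, C6, C7, C1. The other terminus, C1, carries a hydrogen, and the two termini are tied to each other through two saturated methylene groups, so the diene is held inside a six-membered carbocycle. The partner, `[CH2:9]=[CH2:2]`, is unsubstituted; its carbons are C9 and C2. In the product `Cl[C@:4]12[CH:6]=[CH:7][C@H:1](CC1)[CH2:2][CH2:9]2` two new bonds are drawn: C4-C9 forms at the chlorine-bearing carbon and C1-C2 forms at the hydrogen-bearing one. In the same step C6-C7 rises to a double bond, while C4-C6, C7-C1 and C9-C2 each drop to a single bond. C4 and C1 become the bridgeheads of a bicyclic skeleton. At the saddle point the reacting atoms form a ring of six atoms.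

What the drawing leaves open is quantitative. How high is the barrier, how much energy does the addition release, and how far do these numbers depend on the level at which they are evaluated? For what comes next, the level is B3LYP-D3(BJ)/def2-SVP in the gas phase and the energies are given in electronic energy, unless something else is named; a barrier is counted from the separated molecules. The geometries were optimised at that level, and it yields a barrier in electronic energy above the separated molecules at B3LYP-D3(BJ)/def2-SVP in the gas phase that comes to 16.0 kcal/mol. For the overall change the same treatment returns a -38.6 kcal/mol reaction energy in electronic energy between the separate, relaxed molecules of the two sides at B3LYP-D3(BJ)/def2-SVP in the gas phase.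

Two further levels were applied as single points on these optimised structures. The first of them leads to a barrier in electronic energy above the separated molecules at M06-2X/6-31G(d)//B3LYP-D3(BJ)/def2-SVP in the gas phase that comes to 18.1 kcal/mol. Set against the geometry's own level, going from B3LYP-D3(BJ)/def2-SVP to M06-2X/6-31G(d)//B3LYP-D3(BJ)/def2-SVP, in electronic energy in the gas phase, raises the barrier, counted from the separated molecules, by 2.1 kcal/mol. The accompanying value for the addition as a whole is a -44.8 kcal/mol reaction energy in electronic energy between the separate, relaxed molecules of the two sides at M06-2X/6-31G(d)//B3LYP-D3(BJ)/def2-SVP in the gas phase.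

The second single-point treatment assigns this saddle point a barrier in electronic energy above the separated molecules at ωB97X-D/def2-TZVP//B3LYP-D3(BJ)/def2-SVP in the gas phase that comes to 23.9 kcal/mol. Here going from B3LYP-D3(BJ)/def2-SVP to ωB97X-D/def2-TZVP//B3LYP-D3(BJ)/def2-SVP, in electronic energy in the gas phase, raises the barrier, counted from the separated molecules, by 7.9 kcal/mol. For the two sides of the equation the calculation finds a -38.4 kcal/mol reaction energy in electronic energy between the separate, relaxed molecules of the two sides at ωB97X-D/def2-TZVP//B3LYP-D3(BJ)/def2-SVP in the gas phase.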